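The bonds at stake in `CC(=O)[N:7]=[S@:5](c1ccccc1)[CH2:1][C:4](Cl)=[CH2:2]>>CC(=O)[N:7]([CH2:2][C:4](Cl)=[CH2:1])[S:5]c1ccccc1` are C2-N7, which forms, and C1-S5, which breaks. The step drawn here, read from left to right, is a [2,3] rearrangement of an allyl sulfilimine to an N-allyl sulfenamide. In the reactant, S5 carries the phenyl ring, the methylene carbon C1 and N7, and N7 bears the acetyl group. C4 carries the chlorine and is drawn double to the terminal carbon C2. In the product, N7 has three partners: the acetyl group, S5 and C2, which is now a methylene carbon. Across the step, C4-C1 rises to a double bond, and C2-C4 and S5-N7 each drop to a single bond. The sulfur keeps its phenyl ring and stays joined to the nitrogen, so the three-carbon unit has moved from sulfur to nitrogen and is attached through its other end. How high is the saddle point between these two structures, what reaction energy goes with it, and how far do the two numbers differ from level to level?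

The saddle point and the minima on both sides were optimised at B3LYP-D3(BJ)/def2-SVP in the gas phase, and each further level named here is a single point on those structures. Read every energy as electronic energy at B3LYP-D3(BJ)/def2-SVP in the gas phase unless the sentence names something else, and every barrier as measured from the reactant at its lowest located minimum. The reactant faces a 12.0 kcal/mol barrier at B3LYP-D3(BJ)/def2-SVP in the gas phase, in electronic energy, above the reactant at its lowest located minimum. The step comes with a reaction energy of -31.6 kcal/mol at B3LYP-D3(BJ)/def2-SVP in the gas phase, in electronic energy, between the reactant and the product, each at its lowest located minimum.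

Now the single points, one at a time. With the first, the reactant faces a 13.8 kcal/mol barrier at B3LYP/6-31G(d)//B3LYP-D3(BJ)/def2-SVP in the gas phase, in electronic energy, above the reactant at its lowest located minimum. The step then comes with a reaction energy of -27.1 kcal/mol at B3LYP/6-31G(d)//B3LYP-D3(BJ)/def2-SVP in the gas phase, in electronic energy, between the reactant and the product, each at its lowest located minimum. Set against B3LYP-D3(BJ)/def2-SVP, B3LYP/6-31G(d)//B3LYP-D3(BJ)/def2-SVP raises the barrier, counted from the reactant at its lowest located minimum, by 1.8 kcal/mol, both in electronic energy in the gas phase.

The next single point keeps the functional of the optimisation level and changes its basis set. The crossing now costs a 15.1 kcal/mol barrier at B3LYP-D3(BJ)/def2-TZVP//B3LYP-D3(BJ)/def2-SVP in the gas phase, in electronic energy, above the reactant at its lowest located minimum. Its balance for the step is a reaction energy of -22.5 kcal/mol at B3LYP-D3(BJ)/def2-TZVP//B3LYP-D3(BJ)/def2-SVP in the gas phase, in electronic energy, between the reactant and the product, each at its lowest located minimum. Set against B3LYP-D3(BJ)/def2-SVP, B3LYP-D3(BJ)/def2-TZVP//B3LYP-D3(BJ)/def2-SVP raises the barrier, counted from the reactant at its lowest located minimum, by 3.1 kcal/mol, both in electronic energy in the gas phase.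

Another single point keeps the basis set of the optimisation level and changes the functional. The step here has a 15.1 kcal/mol barrier at PBE0-D3(BJ)/def2-SVP//B3LYP-D3(BJ)/def2-SVP in the gas phase, in electronic energy, above the reactant at its lowest located minimum. Alongside it stands a reaction energy of -31.5 kcal/mol at PBE0-D3(BJ)/def2-SVP//B3LYP-D3(BJ)/def2-SVP in the gas phase, in electronic energy, between the reactant and the product, each at its lowest located minimum. Set against B3LYP-D3(BJ)/def2-SVP, PBE0-D3(BJ)/def2-SVP//B3LYP-D3(BJ)/def2-SVP raises the barrier, counted from the reactant at its lowest located minimum, by 3.1 kcal/mol, both in electronic energy in the gas phase.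

Functional and basis set both change in the next single point. It assigns the step a 17.7 kcal/mol barrier at M06-2X/6-311+G(d,p)//B3LYP-D3(BJ)/def2-SVP in the gas phase, in electronic energy, above the reactant at its lowest located minimum. Its balance is a reaction energy of -30.0 kcal/mol at M06-2X/6-311+G(d,p)//B3LYP-D3(BJ)/def2-SVP in the gas phase, in electronic energy, between the reactant and the product, each at its lowest located minimum. Set against B3LYP-D3(BJ)/def2-SVP, M06-2X/6-311+G(d,p)//B3LYP-D3(BJ)/def2-SVP raises the barrier, counted from the reactant at its lowest located minimum, by 5.7 kcal/mol, both in electronic energy in the gas phase.

The remaining single point again has its own functional and basis set. The reactant here faces a 21.2 kcal/mol barrier at ωB97X-D/def2-TZVP//B3LYP-D3(BJ)/def2-SVP in the gas phase, in electronic energy, above the reactant at its lowest located minimum. The step comes with a reaction energy of -24.6 kcal/mol at ωB97X-D/def2-TZVP//B3LYP-D3(BJ)/def2-SVP in the gas phase, in electronic energy, between the reactant and the product, each at its lowest located minimum. Set against B3LYP-D3(BJ)/def2-SVP, ωB97X-D/def2-TZVP//B3LYP-D3(BJ)/def2-SVP raises the barrier, counted from the reactant at its lowest located minimum, by 9.2 kcal/mol, both in electronic energy in the gas phase.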